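Student: Which number is the barrier of this step, when one saddle point seems to carry several?

Tutor: Begin with the drawing: `COCC[S:5]C.C[C:4](=[O:2])[O:3][OH:7]>>COCC[S@:5](C)=[O:7].C[C:4]([OH:2])=[O:3]`. S5 carries a methyl group and a chain of two methylene groups that ends in a methoxy group. In the other molecule, C4 carries a methyl group and a doubly bonded O2, and a single bond joins it to O3. O3 is joined to O7, and O7 carries H7. Reading across the arrow, S5-O7 forms, H7-O2 forms, O7-H7 breaks and O7-O3 breaks. O3-C4 rises to a double bond and C4-O2 drops to a single bond.

The step drawn here, read from left to right, is an oxidation of a sulfide or thiophene at sulfur by a peracid.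

Now your question splits in two. Which kind of energy are we quoting, and from which starting point do we count? Let us fix a reference. Here, unless something else is named, an energy here is an electronic energy at ωB97M-V/def2-TZVP on geometries from B3LYP-D3(BJ)/def2-SVP in the gas phase, and a barrier is counted from the separated molecules. On that reference the step has a barrier of 15.8 kcal/mol in electronic energy above the separated molecules at ωB97M-V/def2-TZVP//B3LYP-D3(BJ)/def2-SVP in the gas phase.

Now walk through the kinds of energy, one at a time. Zero-point energy is the vibrational energy that a molecule keeps even in its lowest vibrational state. With that term included, the calculation places a barrier of 15.6 kcal/mol in electronic energy with zero-point energy above the separated molecules at ωB97M-V/def2-TZVP//B3LYP-D3(BJ)/def2-SVP in the gas phase on the step. The next kind brings a barrier of 15.8 kcal/mol in enthalpy above the separated molecules at ωB97M-V/def2-TZVP//B3LYP-D3(BJ)/def2-SVP in the gas phase. One kind further, the step carries a barrier of 26.3 kcal/mol in free energy (harmonic, 1 atm) above the separated molecules at ωB97M-V/def2-TZVP//B3LYP-D3(BJ)/def2-SVP in the gas phase. A different treatment of the vibrations gives a barrier of 27.8 kcal/mol in free energy (low modes after Grimme, 1 atm) above the separated molecules at ωB97M-V/def2-TZVP//B3LYP-D3(BJ)/def2-SVP in the gas phase. What happens when the standard state is changed? The harmonic treatment then comes to a barrier of 24.4 kcal/mol in free energy (harmonic, 1 M) above the separated molecules at ωB97M-V/def2-TZVP//B3LYP-D3(BJ)/def2-SVP in the gas phase. The other treatment comes to a barrier of 25.9 kcal/mol in free energy (low modes after Grimme, 1 M) above the separated molecules at ωB97M-V/def2-TZVP//B3LYP-D3(BJ)/def2-SVP in the gas phase.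

Where does the count begin? So far, each number has started from the separated molecules. The two partners also form a complex, and that minimum offers a second zero. From there, the same saddle point has a barrier of 21.1 kcal/mol in electronic energy above the complex of the two partners at ωB97M-V/def2-TZVP//B3LYP-D3(BJ)/def2-SVP in the gas phase. The last kind of energy we reached now shows a barrier of 21.2 kcal/mol in free energy (low modes after Grimme, 1 M) above the complex of the two partners at ωB97M-V/def2-TZVP//B3LYP-D3(BJ)/def2-SVP in the gas phase. Counted from the complex of the two partners the barrier in electronic energy at B3LYP-D3(BJ)/def2-SVP in the gas phase is 8.0 kcal/mol higher than counted from the separated molecules. Keep basis-set superposition in mind: with a double-zeta basis, partners that sit close use each other's basis functions, so the complex and the saddle point both come out a few kcal/mol too low relative to the separated molecules.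

Where does the step lead? The path has a reaction energy of -42.4 kcal/mol in electronic energy between the minima at the two ends of the path at B3LYP-D3(BJ)/def2-SVP in the gas phase. The step shows a reaction energy of -52.0 kcal/mol in electronic energy between the minima at the two ends of the path at ωB97M-V/def2-TZVP//B3LYP-D3(BJ)/def2-SVP in the gas phase.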